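Which bonds have to be made and broken in `C[SiH:1](C)[C@H:5]1[CH:8]=[CH:3][CH:2]=[C:6]1C=O>>C[SiH:1](C)[C@@H:8]1[CH:5]=[C:6](C=O)[CH:2]=[CH:3]1`, and how far does the barrier of this step depend on the calculation behind it?

Let us take it bond by bond. Si1-C8 has to form and Si1-C5 has to break. The step drawn here, read from left to right, is a [1,5]-sigmatropic shift of a silyl group around a cyclopentadiene ring.

Start with the reactant, `C[SiH:1](C)[C@H:5]1[CH:8]=[CH:3][CH:2]=[C:6]1C=O`. Its ring has five carbon atoms, in the order C5, C8, C3, C2, C6, and then back to C5. C5 is the one ring atom with four single bonds: it bears Si1 and a hydrogen, and it is joined to C8 and C6 within the ring. The silyl group is a dimethylsilyl group: Si1 bears two methyl groups and one hydrogen, and all three stay on it through the step. C8, C3 and C2 each bear one hydrogen, and C6 bears a formyl group, whose bonds are untouched here.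

C5 thus has two ring neighbours, C6 with the formyl group and C8 with a hydrogen. Si1 goes to C8, the neighbour with the hydrogen. The double bonds of the ring have to shift with it. C8-C3 drops to a single bond, C3-C2 rises to a double bond, C2-C6 drops to a single bond, and C5-C6 rises to a double bond.

The product is `C[SiH:1](C)[C@@H:8]1[CH:5]=[C:6](C=O)[CH:2]=[CH:3]1`. Its new bond to silicon stands at C8, which now has four single bonds and bears Si1 and its hydrogen. C5 now carries only its hydrogen and a double bond to C6, which keeps the formyl group, and the ring stays five-membered.

On geometries from B3LYP-D3(BJ)/def2-SVP throughout: electronic energies in the gas phase, with barriers from the reactant at its lowest located minimum. The barrier of this step: 15.4 kcal/mol at B3LYP-D3(BJ)/def2-SVP; 14.8 kcal/mol at B3LYP-D3(BJ)/def2-TZVP; the move, -0.6 kcal/mol. Eight of ten of the 212 steps of its class computed alike show a move between -0.5 kcal/mol and +0.3 kcal/mol, with a median of -0.1 kcal/mol: this step lies under the lower end of that span. A small median move, -0.1 kcal/mol: on a next step of this class computed alike allow for 0.4 kcal/mol around the barrier at B3LYP-D3(BJ)/def2-SVP with the median added: so near the sum came to the barrier at B3LYP-D3(BJ)/def2-TZVP in eight of ten or more of these steps. On this step itself 15.4 kcal/mol with the median added gives 15.3 kcal/mol, 0.5 kcal/mol from the 14.8 kcal/mol at B3LYP-D3(BJ)/def2-TZVP: outside that allowance.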